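A sceptic starts from what can be checked with a pencil, and that means the drawings. The first reaction is `C1O[C:14]1([CH:5]=[O:10])[CH:4]=[O:1]>>C1O/[C:14]1=[CH:5]/[OH:10].[O+:1]#[C-:4]`, and the second reaction is `C[C:9]1(C)[CH2:11][C:8](=O)[CH2:7]1>>C[C:9](C)=[CH2:11].O=[C:8]=[CH2:7]`. How close together stand the barrier for an epoxide with two formyl groups shedding carbon monoxide and the barrier for a dimethylcyclobutanone coming apart into isobutene and ketene, in electronic energy and in free energy?

The reactant of the first reaction is an epoxide: a three-membered ring of two carbons and one oxygen. One ring carbon is a plain methylene. The other, C14, carries no hydrogen and bears both formyl groups. One formyl group is C5 with its oxygen O10; the other is C4 with its oxygen O1 and its hydrogen H4. As drawn the two formyl groups are the same group; the labels alone tell them apart, and the product side gives them different fates. Read across the arrow and check each atom. H4 leaves C4 and ends on O10: the bond C4-H4 breaks and the bond O10-H4 forms. The bond C4-C14 breaks as well, and C4 comes away from the epoxide with O1 still on it. O1-C4 ends as the triple bond of carbon monoxide, with the formal charges of the drawing: plus on oxygen, minus on carbon. C5-O10 drops to a single bond, and C14-C5 rises to a double bond. So the formyl group on C5 has become an enol: O10 carries a hydrogen, C5 keeps its own, and the double bond now stands between C5 and the ring carbon C14. The epoxide ring stays: its oxygen, its methylene and C14 are all there at the end. New in the drawing are an oxygen-hydrogen bond, a carbon-carbon double bond and carbon monoxide itself.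

The reactant of the second reaction is a four-membered ring with a ketone in it. C8 is the carbonyl carbon, C7 and C11 are the methylenes beside it, and C9, across the ring from C8, bears two methyl groups. The drawing takes the ring apart across two opposite sides: C9-C7 breaks and C11-C8 breaks. C9-C11 rises to a double bond, and C7-C8 rises to a double bond. The carbonyl oxygen stays on C8. At the end C9 and C11 are the double bond of isobutene, with both methyl groups still on C9, while C7, C8 and the oxygen make up ketene, in which C8 holds a double bond on either side. Both bonds that gain order were there in the ring from the start; no new connection between atoms appears.

Now lay the two drawings side by side. Each reactant holds a ring and a carbonyl group. Each reaction breaks two bonds; in the first reaction the two meet at one carbon, and in the second reaction they lie on opposite sides of the ring. The ring of the first reaction is there at the end, and the ring of the second reaction is gone. In the first reaction the hydrogens stand on the ring methylene and on the formyl carbons. H4 is the one that moves. In the second reaction the hydrogens stand on the methyl groups and the ring methylenes, and each stays on the carbon that bears it. The calculation adds one thing about shape: at the saddle point of the first reaction five of the six named atoms form a ring and a bond that changes lies outside it, and at the saddle point of the second reaction the reacting atoms form a ring of four atoms. Set side by side, in the first reaction a hydrogen is among the atoms whose bonds form or break, in the second reaction none is; both start from one molecule and end as more than one; the two are paired because their electronic barriers lie within 5.0 kcal/mol, their heavy atoms within three, they share no molecule and are not of one class.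

All barriers here stand at ωB97M-V/def2-TZVP on geometries from B3LYP-D3(BJ)/def2-SVP in the gas phase; each barrier is counted from the minimum at the reactant end of the path. Temperature 298.15 K; zero-point and thermal terms from a frequency calculation at B3LYP-D3(BJ)/def2-SVP. For the first reaction, in kcal/mol: 50.7 in electronic energy, 47.0 with zero-point energy, 47.0 as an enthalpy, 47.1 as a free energy (harmonic, 1 atm), 47.1 as a free energy (low modes after Grimme, 1 M). The second reaction's barrier in kcal/mol: electronic energy 50.0; with zero-point energy 48.0; enthalpy 48.1; free energy (harmonic, 1 atm) 48.1; free energy (low modes after Grimme, 1 M) 47.8. A move of the standard state from 1 atm to 1 M changes neither free-energy barrier: one species goes in and one saddle point comes out in each reaction. What is left of the last step once the standard state is set aside, 0.0 in the first reaction and -0.3 kcal/mol in the second, is the low modes' treatment after Grimme.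

In electronic energy and in free energy (low modes after Grimme, 1 M) alike the two barriers lie within 1.0 kcal/mol of each other. Zero-point energy changes the first reaction's barrier less the second's by -1.7, the step to enthalpy by -0.1, the step to free energy by +0.1 and the last step by +0.3 kcal/mol: -1.4 kcal/mol in all, from +0.7 kcal/mol in electronic energy to -0.7 kcal/mol in free energy (low modes after Grimme, 1 M); a plus raises the first reaction's barrier against the second's. No other step moves the gap as far as zero-point energy does; in 81 of every 100 pairs of this kind (a hydrogen at the changing bonds in one reaction alone; both from one molecule to more than one) chosen as this one is, computed alike, in which one step leads at all, the same step leads. Zero-point energy shifts the first reaction's barrier by -3.7 and the second reaction's by -2.0 kcal/mol; the lower of the two steps is the first reaction's.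

C4-H4 sits on the formyl carbon joined to C14, the carbon that ends up in carbon monoxide. Before anything changes the first reaction has four bonds to hydrogen as drawn, the second ten. The first reaction has four modes above 2,500 cm-1 in the reactant and three at the saddle point; the second has ten and ten; in both the first count equals the number of bonds to hydrogen atoms; C4-H4, the one bond to hydrogen that breaks in the first reaction, stands beside one such mode that is missing at its saddle point; the second reaction has no bond to hydrogen that breaks and keeps every such mode. Of the two zero-point steps the modes above 2,500 cm-1 give -4.1 in the first reaction and +0.6 kcal/mol in the second, the lower in the first reaction; all other modes together give +0.4 in the first and -2.6 kcal/mol in the second. The zero-point step is the lower where a hydrogen is among the atoms whose bonds form or break, as in 82 of 100 pairs of this kind; here every pair of the kind is counted, whichever step leads, and only the two zero-point steps are compared. In the first reaction one stretch of a bond to hydrogen, a mode above 2,500 cm-1, is there in the reactant and not at the saddle point: that of the bond that breaks; its zero-point energy comes off the barrier; the modes above 2,500 cm-1 put 4.7 kcal/mol between the two zero-point steps, and all other modes together close 3.0 kcal/mol of that gap again.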